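Before any energy is quoted, look at what is drawn. The diene `[CH2:3]=[CH:8]/[CH:1]=[CH:7]/SC` carries a methylthio group on C7, one end of its four-carbon chain; the other end, C3, is a plain methylene carbon. Between them stand C1 and C8. The alkene `N#C/[CH:6]=[CH:2]/C#N` has a cyano group on each of its two carbons, C6 and C2, on opposite sides of the double bond. In the product `CS[C@@H]1C=CC[C@@H](C#N)[C@@H]1C#N` a six-membered carbocycle is drawn, with the methylthio group and the two cyano groups on three neighbouring carbons.

Which bonds have to change? C3-C6 forms and C7-C2 forms. C3-C8, C1-C7 and C6-C2 each drop to a single bond, and C8-C1 rises to a double bond. At the saddle point the reacting atoms form a ring of six atoms. The labelled reaction is `CS/[CH:7]=[CH:1]/[CH:8]=[CH2:3].N#C/[CH:6]=[CH:2]/C#N>>CS[C@@H:7]1[CH:1]=[CH:8][CH2:3][C@@H:6](C#N)[C@@H:2]1C#N`.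

How high is that saddle point, and against what is it counted? A barrier means nothing until its convention is fixed: energies are given in electronic energy at B3LYP-D3(BJ)/def2-SVP in the gas phase, unless something else is named, and a barrier is counted from the separated molecules. The saddle point and the minima on both sides were optimised at B3LYP-D3(BJ)/def2-SVP, and every other level named below is evaluated on those geometries. The optimising level itself yields a 6.5 kcal/mol barrier in electronic energy above the separated molecules at B3LYP-D3(BJ)/def2-SVP in the gas phase. What does the ring closure return? The answer is a -43.2 kcal/mol reaction energy in electronic energy between the separate, relaxed molecules of the two sides at B3LYP-D3(BJ)/def2-SVP in the gas phase.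

A sceptic asks at once how much of that number belongs to the molecule and how much to the level. What comes out with the same basis set under another name? On those geometries the calculation finds an 18.9 kcal/mol barrier in electronic energy above the separated molecules at B3LYP/def2-SVP//B3LYP-D3(BJ)/def2-SVP in the gas phase. As a difference, set against B3LYP-D3(BJ)/def2-SVP, B3LYP/def2-SVP//B3LYP-D3(BJ)/def2-SVP raises the barrier, counted from the separated molecules, by 12.4 kcal/mol, both in electronic energy in the gas phase. Its reaction energy is a -32.0 kcal/mol reaction energy in electronic energy between the separate, relaxed molecules of the two sides at B3LYP/def2-SVP//B3LYP-D3(BJ)/def2-SVP in the gas phase.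

Still in that basis set, what does the next level say? Here, set against B3LYP-D3(BJ)/def2-SVP, PBE0-D3(BJ)/def2-SVP//B3LYP-D3(BJ)/def2-SVP lowers the barrier, counted from the separated molecules, by 2.3 kcal/mol, both in electronic energy in the gas phase.

Now the other basis set. What is the barrier there? On the same geometries comes a 10.1 kcal/mol barrier in electronic energy above the separated molecules at B3LYP-D3(BJ)/def2-TZVP//B3LYP-D3(BJ)/def2-SVP in the gas phase. For the difference, set against B3LYP-D3(BJ)/def2-SVP, B3LYP-D3(BJ)/def2-TZVP//B3LYP-D3(BJ)/def2-SVP raises the barrier, counted from the separated molecules, by 3.6 kcal/mol, both in electronic energy in the gas phase. The product side appears with a -35.6 kcal/mol reaction energy in electronic energy between the separate, relaxed molecules of the two sides at B3LYP-D3(BJ)/def2-TZVP//B3LYP-D3(BJ)/def2-SVP in the gas phase.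

One level remains to be asked. Again on those geometries, the result is a 12.0 kcal/mol barrier in electronic energy above the separated molecules at M06-2X/def2-TZVP//B3LYP-D3(BJ)/def2-SVP in the gas phase. Beside it stands a -43.8 kcal/mol reaction energy in electronic energy between the separate, relaxed molecules of the two sides at M06-2X/def2-TZVP//B3LYP-D3(BJ)/def2-SVP in the gas phase. And against the starting value, set against B3LYP-D3(BJ)/def2-SVP, M06-2X/def2-TZVP//B3LYP-D3(BJ)/def2-SVP raises the barrier, counted from the separated molecules, by 5.4 kcal/mol, both in electronic energy in the gas phase.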